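`CO[B:9](OC)[CH2:6]/[CH:5]=[CH:8]/C.[CH2:7]=[O:2]`

What becomes of C8-C7, B9-O2 and C6-B9, the bonds to be made and broken in `CO[B:9](OC)[CH2:6]/[CH:5]=[CH:8]/C.[CH2:7]=[O:2]>>CO[B:9](OC)[O:2][CH2:7][C@H:8](C)[CH:5]=[CH2:6]`?

The step drawn here, read from left to right, is an allylboration of an aldehyde.

Which molecules stand on the left? There are two. The boron compound `CO[B:9](OC)[CH2:6]/[CH:5]=[CH:8]/C` is a dimethyl ester of a butenylboronic acid, with a trans double bond C8-C5 and with the methylene carbon C6 bonded to B9. Its partner `[CH2:7]=[O:2]` is formaldehyde, with a double bond O2-C7.

Which molecule stands on the right? There is one: `CO[B:9](OC)[O:2][CH2:7][C@H:8](C)[CH:5]=[CH2:6]`, a borate ester with a terminal alkene, C5-C6.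

Which bonds are new, and which are gone? C8-C7 forms, joining the formaldehyde carbon to the alkene carbon at the far end of the chain from boron. B9-O2 forms between the boron and the formaldehyde oxygen. C6-B9 breaks, and C6 becomes the terminal methylene carbon of the new alkene. C8-C5 drops to a single bond, C5-C6 rises to a double bond, and O2-C7 drops to a single bond.

What sits at the reacting atoms? C8 carries the methyl group, and in the product it is a stereocentre, with the configuration as drawn. C7 carries two hydrogens. B9 carries two methoxy groups, and with C6-B9 gone it is bonded to oxygen alone.

Both reaction energies are taken between the separate, relaxed molecules of the two sides, the reactant side's energy being taken off the product side's; geometries, harmonic frequencies and energies are all computed at B3LYP-D3(BJ)/def2-SVP in the gas phase; in this class two molecules become one. For this step the calculation gives a reaction energy of -49.6 kcal/mol in electronic energy and of -44.8 kcal/mol with zero-point energy: its correction is +4.8 kcal/mol. Every vibration keeps some energy even at absolute zero, its zero-point energy; where two molecules join, part of their translation and rotation turns into new vibrations, which add to the product side's zero-point energy. Taking every class together, over 22,029 computed steps in which two molecules become one, none larger than 28 non-hydrogen atoms, the corrections centre on a median of +4.5 kcal/mol, with four in five between +3.4 kcal/mol and +5.6 kcal/mol; without a class to go by, the estimate is the electronic reaction energy plus 4.5 kcal/mol, give or take 1.1 kcal/mol. That count is mostly of cycloadditions, though, and a whole class of any kind can lie outside its margin. In this class by itself 98 steps are counted: a median correction of +4.0 kcal/mol, with four in five from +3.3 kcal/mol to +4.6 kcal/mol; the step told here stands over that range. The class's rule gives a further step's reaction energy with zero-point energy as its electronic reaction energy plus 4.0 kcal/mol, give or take 0.7 kcal/mol, as far as that range reaches from the median; a margin here is on the correction alone, not on the reaction energy's own accuracy. For this step the count of molecules alone leads to -45.1 kcal/mol, the calculation to -44.8 kcal/mol: a gap of 0.3 kcal/mol, inside the count's margin of 1.1 kcal/mol. With the class known, -49.6 kcal/mol plus 4.0 kcal/mol comes to -45.6 kcal/mol, which leaves 0.8 kcal/mol to the computed -44.8 kcal/mol, outside the class's margin of 0.7 kcal/mol; of the two the rule by the count of molecules lands nearer.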